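I start at the reactant end of the path, with the two molecules as drawn and every bond as it stands there. One partner is `C=C/[CH:9]=[N+:6](/C)[CH2-:4]`. C9 carries a vinyl group and a double bond to N6. N6 carries a methyl group and a formal positive charge. C4 is a methylene carbon bonded to N6, and it has a formal negative charge. So the chain C9, N6, C4 is the three-atom unit of this partner.

The other partner is `N#CC[CH:3]=[CH2:8]`. C3 and C8 share a double bond. C8 is a terminal methylene carbon. C3 carries a methylene group that ends in the cyano group.

Now I read the product, `C=C[C@H:9]1[C@@H:3](CC#N)[CH2:8][CH2:4][N:6]1C`. It has a five-membered ring. I walk round it: C9, N6, C4, C8, C3, and back to C9. Two bonds form: C9-C3 and C4-C8. C3-C8 drops to a single bond, and so does C9-N6. The vinyl group stays on C9, the methyl group stays on N6, and the arm with the cyano group stays on C3.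

The step drawn here, read from left to right, is a 1,3-dipolar cycloaddition of an azomethine ylide to an alkene.

Three questions are open for me. Where does the transition state lie on the path? How high is it? And do the two new bonds change together or one after the other? I commit to no answer yet. I walk the path and take each question as I reach it.

I fix my terms now. Energies are given in electronic energy at B3LYP-D3(BJ)/def2-SVP in the gas phase, unless something else is named, and a barrier is counted from the complex of the two partners. The bond orders are of Wiberg's kind, in the IAO basis.

On the climb I watch the two pairs of atoms that must bond, C9 with C3 and C4 with C8. In the calculation, at 26% of the stretch of the path in which the bonds change the electronic energy at B3LYP-D3(BJ)/def2-SVP in the gas phase is 3.4 kcal/mol above the complex of the two partners, with C9-C3 at 2.75 Å (bond order 0.17), C4-C8 at 2.29 Å (0.30).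

The top of the climb is my next stop. Where on the path does it stand? The transition state lies at 29% of the stretch of the path in which the bonds change. I place it against the bond changes as well. Judged by how far the bond changes have come, the transition state is early.

Now the height. For this step I get a barrier in electronic energy above the complex of the two partners at B3LYP-D3(BJ)/def2-SVP in the gas phase that comes to 3.6 kcal/mol, and right beside it stands a barrier in electronic energy above the complex of the two partners at ωB97M-V/def2-TZVP//B3LYP-D3(BJ)/def2-SVP in the gas phase that comes to 5.4 kcal/mol.

That settles the top, and I turn to the two new bonds. Do they change together or one after the other? Along the path the bonds change in one stage. I take each new bond in turn. C9-C3 is half changed at 59% of the stretch of the path in which the bonds change. The other new bond gets the same question. C4-C8 is half changed at 39% of that stretch.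

One more place on the path remains for me, toward the end of the stretch. I look at the same two pairs of atoms there. At that place, at 98% of the stretch of the path in which the bonds change the electronic energy at B3LYP-D3(BJ)/def2-SVP in the gas phase is 40.8 kcal/mol below the complex of the two partners, with C9-C3 at 1.75 Å (bond order 0.87), C4-C8 at 1.55 Å (0.98). At 98% of that stretch the path is not yet at its end: the energy there lies 11.4 kcal/mol above the minimum at the product end of the path. The whole step comes with a reaction energy in electronic energy between the minima at the two ends of the path at B3LYP-D3(BJ)/def2-SVP in the gas phase that comes to -52.2 kcal/mol. For steps of this kind the more reliable ωB97M-V/def2-TZVP puts the reaction energy about 9 kcal/mol lower than B3LYP-D3(BJ)/def2-SVP does, which would make it about -61 kcal/mol for this step.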